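`O=[S@@:1](c1ccc(F)cc1)[O:8][CH2:6][CH:9]=[CH2:5]`

Two bonds, C5-S1 and C6-O8, carry this case: `O=[S@@:1](c1ccc(F)cc1)[O:8][CH2:6][CH:9]=[CH2:5]>>O=[S@:1](c1ccc(F)cc1)([CH2:5][CH:9]=[CH2:6])=[O:8]`. The step drawn here, read from left to right, is a [2,3] rearrangement of an allyl sulfinate to an allyl sulfone.

The reactant is `[CH2:5]=[CH:9][CH2:6][O:8][S@@:1](=O)c1ccc(F)cc1`. Its sulfur, S1, bears three groups: an unlabelled oxygen by a double bond, a phenyl ring with fluorine para to the sulfur, and O8 by a single bond. O8 is bonded to the methylene carbon C6 of the allyl group. C6 is joined to the methine carbon C9, and C9 is joined to the terminal methylene carbon C5 by a double bond.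

The product is `[CH2:6]=[CH:9][CH2:5][S:1](=O)(=[O:8])c1ccc(F)cc1`. Here S1 bears two doubly bonded oxygens, O8 and the unlabelled one, along with the fluorinated aryl ring and C5. C5-S1 is the new bond, and C6-O8 is lost. O8-S1 rises to a double bond. In the three-carbon chain, C9-C6 rises to a double bond and C5-C9 drops to a single bond. C5 is now the methylene carbon on sulfur, and C6 is the terminal methylene end. Two hydrogens complete each of C5 and C6 on both sides of the step, and C9 bears one hydrogen.

The energies are electronic, in the gas phase; the geometries come from B3LYP-D3(BJ)/def2-SVP and stay the same at both levels; reaction energies are differences between the reactant and the product, each at its lowest located minimum.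

This step's reaction energy reads -9.1 kcal/mol at M06-2X/def2-TZVP and -11.3 kcal/mol at ωB97M-V/def2-TZVP; that is a shift of -2.2 kcal/mol.

Over 97 counted steps of this class, the same change of level shifts the reaction energy by -2.1 kcal/mol in the median, by -2.4 kcal/mol to -1.8 kcal/mol in eight of ten; among those counted, this step lies inside that span.

Given a further step of the class, the estimate of the reaction energy at ωB97M-V/def2-TZVP is the value at M06-2X/def2-TZVP less 2.1 kcal/mol, allowing 0.3 kcal/mol (how far that span reaches from its median); it is the shift's spread that the margin measures: how near either level comes to the true value is another matter.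

Worked on this step, -9.1 kcal/mol less 2.1 kcal/mol makes -11.2 kcal/mol; the value computed at ωB97M-V/def2-TZVP is -11.3 kcal/mol, 0.1 kcal/mol away, inside the margin.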